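`CC[C:9](=[O:6])/[C:8](c1ccco1)=[C:3](/C)[O:7][C:4](C)=O`

An ethyl group sits on C9, a furan ring on C8, a methyl group on C3 and an acetyl group on O7 in the reaction as drawn: `CC[C:9](=[O:6])/[C:8](c1ccco1)=[C:3](/C)[O:7][C:4](C)=O>>CC/[C:9]([O:6][C:4](C)=O)=[C:8](\c1ccco1)[C:3](C)=[O:7]`. The step drawn here, read from left to right, is a 1,5-shift of an acyl group between the two oxygens of an enol ester of a 1,3-dicarbonyl compound. In the reactant, C9 is a ketone carbon, with a double bond to O6 and a single bond to C8. C8 is an alkene carbon, double-bonded to C3, and its furan ring is attached through the ring carbon next to the ring oxygen. C3 bears O7 as well as its methyl group, which makes O7 the enol oxygen. O7 is bonded to C4, the carbonyl carbon of the acetyl group; C4 carries a methyl group and a carbonyl oxygen that has no label. The chain O6, C9, C8, C3, O7 thus has an oxygen at each end, and C4 is attached to one of the two. The furan ring, the ethyl group and the two methyl groups keep all their bonds through the step. O6-C4 forms and O7-C4 breaks, so the acetyl group passes from O7 to O6. C9-C8 rises to a double bond and C8-C3 drops to a single bond. C3-O7 rises to a double bond and O6-C9 drops to a single bond. The product is again an enol ester: O6 is now its ester oxygen, the new alkene joins C9 and C8, and C3 is a ketone carbon with O7 as its carbonyl oxygen. Barriers from the reactant at its lowest located minimum, in electronic energy, in the gas phase, on geometries optimised at B3LYP-D3(BJ)/def2-SVP. This step's barrier is 11.6 kcal/mol at B3LYP-D3(BJ)/def2-SVP and 11.6 kcal/mol at B3LYP-D3(BJ)/def2-TZVP: it moves by 0.0 kcal/mol. Its class, 160 steps computed alike, has a median of -0.1 kcal/mol for that change, with eight of ten from -0.5 kcal/mol to +0.7 kcal/mol: this step lies inside that span. A small median move, -0.1 kcal/mol: on a next step of this class computed alike allow for 0.8 kcal/mol around the barrier at B3LYP-D3(BJ)/def2-SVP with the median added: so near the sum came to the barrier at B3LYP-D3(BJ)/def2-TZVP in eight of ten or more of these steps. For this step the sum is 11.5 kcal/mol and the barrier at B3LYP-D3(BJ)/def2-TZVP 11.6 kcal/mol: 0.1 kcal/mol apart, within the allowance.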